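In the reaction `O=[S@:8]1[CH2:4][CH:7]=[CH:9][C@H:2](c2ccc(Br)cc2)[O:6]1>>O=[S:8]=[O:6].Brc1ccc(/[CH:2]=[CH:9]/[CH:7]=[CH2:4])cc1`, a para-bromophenyl group sits on the reacting carbon C2, and a doubly bonded oxygen outside the ring sits on the reacting sulfur S8. As drawn, from left to right, this step is a retro-hetero-Diels-Alder loss of sulfur dioxide from a sultine to a diene.

The sultine is a six-membered ring of one sulfur, one oxygen and four carbons. S8 is bonded to the ring oxygen O6 and to the methylene carbon C4. C4 is joined to C7, C7 is double-bonded to C9, and C9 is joined to C2, which carries one hydrogen, the aryl group and O6. On the product side stand two molecules: sulfur dioxide, in which S8 bears two doubly bonded oxygens, O6 among them, and the open-chain diene, with a methylene end at C4 and the aryl group on C2. Two bonds break, C4-S8 and C2-O6, and no new pair of atoms becomes bonded. C4-C7 and C9-C2 each rise to a double bond, C7-C9 drops to a single bond, and O6-S8 rises to a double bond. The double bond C9-C2 is drawn trans. S8 and C2 are stereocentres in the sultine.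

Reaction energies are differences between the separate, relaxed molecules of the two sides; electronic energies in the gas phase are used throughout; the geometries come from B3LYP-D3(BJ)/def2-SVP and stay the same at both levels. For this step the calculation gives a reaction energy of 7.2 kcal/mol at M06-2X/def2-TZVP and of 6.2 kcal/mol at ωB97M-V/def2-TZVP; the shift is -1.0 kcal/mol. For this class (326 counted steps), the median shift is -2.0 kcal/mol, with eight of ten between -2.5 kcal/mol and -1.1 kcal/mol; among those counted, this step lies over that span. Given a further step of the class, take 2.0 kcal/mol off the value at M06-2X/def2-TZVP, and the result estimates its reaction energy at ωB97M-V/def2-TZVP, allowing 0.9 kcal/mol (how far the span above reaches from its median); such a margin covers the move from one level to the other and says nothing of the error left at the second. Applied to this step, the rule turns 7.2 kcal/mol into 5.2 kcal/mol (less 2.0 kcal/mol), where ωB97M-V/def2-TZVP gives 6.2 kcal/mol; 1.0 kcal/mol apart, outside the margin.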